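Two structures on the page, and the first thought would be which end of one should meet which end of the other. Here they are: `C=CC[N+:6](=[CH2:5])[O-:2].C1C[CH:8]=[CH:3]O1>>C=CC[N:6]1[CH2:5][C@H:8]2CCO[C@H:3]2[O:2]1`. As drawn, from left to right, this step is a 1,3-dipolar cycloaddition of a nitrone to an alkene. Partner A is `C=CC[N+:6](=[CH2:5])[O-:2]`, which bears O2, C5 and N6, and partner B is `[CH:8]1=[CH:3]OCC1`, which bears C3 and C8.

I read the drawing before anything else. In partner A, N6 carries the allyl group and a formal plus charge. O2 sits on N6 with a formal minus charge. C5 is a methylene end, double bonded to N6. Partner B is a ring of five atoms with one oxygen in it. C3 is bonded to that ring oxygen, and C3 and C8 share the double bond. Two bonds form: C5-C8 and O2-C3. C5-N6 drops to a single bond. C8-C3 drops to a single bond. The new ring holds N6, C5, C8, C3 and O2. It shares C8 and C3 with the old ring.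

The forecaster reasoned from that drawing alone. The forecaster thought that the small dipole would have a relatively electrophilic carbon end at C5. It reasoned that O2 would be the nucleophilic end. It judged that the ring oxygen would push electron density onto C8. The forecaster concluded that this polarity match would make the step asynchronous. C5-C8 should then be the shorter of the two forming bonds at the transition state, and O2-C3 should be the longer. The forecaster reasoned that bringing two molecules together would cost entropy. It expected the electron-rich ring to lower the electronic part somewhat. The forecaster reasoned that both forming bonds would still be long against their product values. It assumed that the step would release energy, and it concluded that the transition state would lie early.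

Now the calculation. I begin at the saddle point. This transition state is exo, and the reacting atoms form a ring of five atoms. The calculation shows a single imaginary frequency of 386i cm-1. The path has a single stage.

I take the forming bonds one at a time. The optimised structure has C5-C8 at 2.22 Å at the transition state. The forecast of 2.15 Å for C5-C8 turned out 0.07 Å too short, which counts as a hit. On to the other forming bond. The same structure has O2-C3 at 2.23 Å. The forecast of 2.35 Å for O2-C3 turned out 0.12 Å too long, which counts as a hit. For scale, the path ends with C5-C8 at 1.54 Å at the product end of the path and O2-C3 at 1.44 Å.

Lengths are one measure. Bond orders are the second. By bond order is meant the Wiberg bond order in the IAO basis, by charge the IAO charge, at B3LYP-D3(BJ)/def2-SVP. The two new bonds carry a C5-C8 bond order of 0.36 at the transition state and an O2-C3 bond order of 0.26. The bonds of the old framework show a C5-N6 bond order of 1.39, a C8-C3 bond order of 1.47 and an N6-O2 bond order of 1.20. How far have the new bonds come? C5-C8 has made 37% of its change in bond order, and O2-C3 has made 28% of its change in bond order. On average the two forming bonds stand at 32% of their change in bond order. The pair shows a synchronicity of 0.87 at the transition state. The blind forecast that the transition state would be early holds: this is an early transition state.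

Where does the charge go? Partner B has given up 0.07 e of charge at the transition state, and partner A has taken up 0.07 e of charge at the transition state. Which frontier pair stands closest? The gap from the HOMO of partner B to the LUMO of partner A at B3LYP-D3(BJ)/def2-SVP, 5.1 eV, is smaller than the gap from the HOMO of partner A to the LUMO of partner B at B3LYP-D3(BJ)/def2-SVP, 6.9 eV.

Energy comes now. Unless something else is named, barriers are counted from the separated molecules and given in free energy (low modes after Grimme, 1 atm), in the gas phase, at ωB97M-V/def2-TZVP//B3LYP-D3(BJ)/def2-SVP. I split the climb to the saddle point into its parts. The 12.9 kcal/mol of electronic energy to distort partner A, the 6.2 kcal/mol of electronic energy to distort partner B and the electronic interaction energy of -13.3 kcal/mol between them add up to the barrier of 5.8 kcal/mol in electronic energy above the separated molecules at B3LYP-D3(BJ)/def2-SVP in the gas phase. For the step as a whole I get a reaction energy of -22.8 kcal/mol between the separate, relaxed molecules of the two sides, in free energy (low modes after Grimme, 1 atm) at ωB97M-V/def2-TZVP//B3LYP-D3(BJ)/def2-SVP in the gas phase. That leaves the climb in free energy. The calculation gives a 25.9 kcal/mol barrier above the separated molecules, in free energy (low modes after Grimme, 1 atm) at ωB97M-V/def2-TZVP//B3LYP-D3(BJ)/def2-SVP in the gas phase. The blind forecast of 23.0 kcal/mol for the barrier in free energy (low modes after Grimme, 1 atm) above the separated molecules at ωB97M-V/def2-TZVP//B3LYP-D3(BJ)/def2-SVP in the gas phase turned out 2.9 kcal/mol too low.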